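The bonds to be made and broken in `COC(OC)[C:3]1([N+:9](=[O:2])[O-:1])CCC[CH2:4]1>>COC(OC)[C:3]1=[CH:4]CCC1.[N:9](=[O:2])[OH:1]` are H4-O1, which forms, and H4-C4 and C3-N9, which break. As drawn, from left to right, this step is a five-centre loss of nitrous acid from a nitroalkane. The reactant is a saturated carbocycle of five atoms. C3 is a quaternary ring carbon: it bears the nitro group through N9 and a dimethoxymethyl group, and its other two bonds lie in the ring. C4, its ring neighbour, is a methylene carbon that carries H4 and one further hydrogen. N9 carries a formal positive charge, with O2 doubly bonded and O1 singly bonded and formally negative. O1, N9, C3, C4 and H4 lie in one connected chain, in that order. The products are two neutral molecules. C4-C3 rises to a double bond in a cyclopentene, where C3 bears the dimethoxymethyl group and C4 one hydrogen. The other product is nitrous acid, in which N9 bears O2 by a double bond and O1 as a hydroxyl oxygen with the former H4. Both barriers count from the reactant at its lowest located minimum, at B3LYP-D3(BJ)/def2-SVP in the gas phase, with geometries and harmonic frequencies of that level; in this class one molecule passes through the saddle point. A barrier with zero-point energy is the electronic barrier plus the change in the energy that vibrations retain at absolute zero. This step's barrier: 42.1 kcal/mol in electronic energy, 37.1 kcal/mol with zero-point energy; the correction is -5.0 kcal/mol. Four in five corrections among 94 counted steps of this class fall between -5.5 kcal/mol and -4.9 kcal/mol; the median is -5.3 kcal/mol; the step told here lies inside that range. On a further step of the class take 5.3 kcal/mol off the electronic barrier and keep a margin of 0.4 kcal/mol: that held in at least four of five counted steps. For this step the median correction gives 36.8 kcal/mol, the computed barrier 37.1 kcal/mol: a gap of 0.3 kcal/mol, inside the margin.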